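`O=c1o[cH:7][cH:8][cH:6][cH:1]1.CS[CH:2]=[CH2:4]>>CS[C@H:2]1[C@@H:1]2C(=O)O[C@@H:7]([CH:8]=[CH:6]2)[CH2:4]1`

`O=c1o[cH:7][cH:8][cH:6][cH:1]1.C1CC1[CH:2]=[CH2:4]>>O=C1O[C@@H:7]2[CH:8]=[CH:6][C@H:1]1[C@@H:2](C1CC1)[CH2:4]2`

As drawn, from left to right, either reaction is a Diels-Alder reaction of a 2-pyrone with an alkene.

The single change between the two structures is the group on C2 of the alkene, an atom that gains a new bond in the reaction: the methylthio member has a methylthio group there, attached through sulfur, and the cyclopropyl member has a cyclopropyl group, attached through one carbon of its three-membered ring. The other alkene carbon, C4, is a methylene end in both. The partner common to both members is the pyrone, a six-membered ring of five carbons and one oxygen, with a carbonyl group on a ring carbon next to the ring oxygen. The four remaining ring carbons run C1, C6, C8, C7, with C1 bonded to the carbonyl carbon and C7 to the ring oxygen; C1-C6 and C8-C7 are the double bonds of the diene. In both reactions two bonds form, C1-C2 and C7-C4, and no bond breaks. C2-C4, C1-C6 and C8-C7 each drop to a single bond, and C6-C8 rises to a double bond. Each product is a bridged bicyclic lactone: three bridges link C1 and C7, one through the carbonyl carbon and the ring oxygen, one through C6 and C8, and one through C2 and C4.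

The geometries come from the gas phase for both media; the kind of energy and the level stay the same throughout: electronic energy, at B3LYP-D3(BJ)/def2-SVP; no lower barrier is named where the two lie within 1.0 kcal/mol; the zero of both barriers is the separated molecules. The methylthio member's barrier stands at 12.8 kcal/mol and the cyclopropyl member's at 16.4 kcal/mol in the gas phase; between the two lies a gap of 3.6 kcal/mol, the methylthio member being the lower. In a conductor-like polarizable continuum model of acetonitrile, the methylthio member has a barrier of 12.1 kcal/mol and the cyclopropyl member one of 16.5 kcal/mol; between the two lies a gap of 4.4 kcal/mol, the methylthio member being the lower. With the change of medium the methylthio member's barrier moves by -0.7 kcal/mol and the cyclopropyl member's by +0.1 kcal/mol; with its sign, as the cyclopropyl member's barrier less the methylthio member's, the gap reads +3.6 kcal/mol and then +4.4 kcal/mol: a move of 0.8 kcal/mol. Among 183 counted pairs that 132 reactions of the class form, a gap moves by 0.6 kcal/mol in the median where a barrier moves by 0.6 kcal/mol (sizes alone), and by 1.2 kcal/mol or less in eight pairs of ten; among the 132 pairs with a called gap in the gas phase the order is the same in the conductor-like model of acetonitrile for 114, the other way round for none and too close to call for 18; this pair is among those counted. As for a further pair of this class, the gap in the gas phase stands for the gap in the conductor-like model of acetonitrile, give or take 1.2 kcal/mol in eight cases of ten; a barrier's own median move, 0.6 kcal/mol, does not exceed a gap's 0.6 kcal/mol; these numbers leave aside how near the continuum model comes to the truth. This pair's gap moves by 0.8 kcal/mol, within the allowance of 1.2 kcal/mol; the pair's order holds: the methylthio member has the lower barrier in the gas phase and in the conductor-like model of acetonitrile.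

How often such an estimate holds was counted on some computed cases of the class; for further cases it may hold less often.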